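The question is which bonds change in the step `COC(=O)[C:2]1=[C:1](OC(C)C)[O:9][C:4](=[O:6])[C:10]1=[O:8]>>COC(=O)[C:2]([C:1](OC(C)C)=[O:9])=[C:10]=[O:8].[C-:4]#[O+:6]`, and how high its barrier stands. The step drawn here, read from left to right, is a loss of carbon monoxide from a furan-2,3-dione to an alpha-oxoketene.

In `COC(=O)[C:2]1=[C:1](OC(C)C)[O:9][C:4](=[O:6])[C:10]1=[O:8]` the five-membered ring runs from C1 through C2, C10, C4 and O9 back to C1. C2 carries the methyl ester group outside the ring, and C1 carries the isopropoxy group, so C1 bears two oxygens: the ring oxygen O9 and the oxygen of the isopropoxy group. C1 and C2 are joined by the one carbon-carbon double bond of the ring. C10, next to C2, is a ketone carbon with its oxygen O8. C4, between C10 and O9, is a carbonyl carbon with its oxygen O6, and it bears no other group. The ester group on C2 thus stands next to both C1 and C10.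

Two bonds break, O9-C4 and C4-C10, and these are the two ring bonds at C4. C4 and O6 leave as `[C-:4]#[O+:6]`, in which C4-O6 rises to a triple bond. O9 stays on C1: O9-C1 rises to a double bond, and C2-C1 drops to a single bond. C10-C2 rises to a double bond. No new sigma link appears between any two atoms, and the ring is open. What is new in `COC(=O)[C:2](=[C:10]=[O:8])[C:1](=[O:9])OC(C)C` is the ketene unit, with C2 doubly bound to C10 and C10 doubly bound to O8, and C1 is now the carbonyl carbon of an isopropyl ester, so C2 bears two ester groups and the ketene carbon.

Barriers from the reactant at its lowest located minimum, in electronic energy, in the gas phase, on geometries optimised at B3LYP-D3(BJ)/def2-SVP. From B3LYP/def2-SVP to B3LYP-D3(BJ)/def2-SVP this step's barrier goes from 21.2 kcal/mol to 20.7 kcal/mol: by -0.5 kcal/mol. In its class, 219 steps computed alike, the same change comes to -0.5 kcal/mol in the median and to between -1.0 kcal/mol and -0.2 kcal/mol in eight of ten: this step lies inside that span. A small median move, -0.5 kcal/mol: on a next step of this class computed alike allow for 0.5 kcal/mol around the barrier at B3LYP/def2-SVP with the median added: so near the sum came to the barrier at B3LYP-D3(BJ)/def2-SVP in eight of ten or more of these steps. For this step the sum is 20.7 kcal/mol and the barrier at B3LYP-D3(BJ)/def2-SVP 20.7 kcal/mol: 0.0 kcal/mol apart, within the allowance.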